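The question is which bonds change in `C[N:3]([N:5]=[C:8]=O)[C:6](=O)O>>C[N:3]1[C:8](=O)[N:5]1[C:6](=O)O` and what barrier this step has. In the reactant `C[N:3]([N:5]=[C:8]=O)[C:6](=O)O`, N3 carries three groups: a methyl group, the carboxylic acid group with its carbon C6, and N5. N5 is the nitrogen of an isocyanate group: it has a single bond to N3 and a double bond to C8, and C8 has a double bond to its oxygen on the far side. C6 bears a carbonyl oxygen and a hydroxyl group, and its one bond to a nitrogen is the bond to N3. N3 has three single bonds and bears no hydrogen. N5 and C8 each have two neighbours. Every atom is drawn neutral.

Steps of two public data sets, computed anew, with the same pattern of forming, breaking and order-changing bonds between the same elements make up its class.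

Two bonds form in this step: N3-C8 and C6-N5. One bond breaks: N3-C6. N5-C8 drops to a single bond. The carboxylic acid group leaves N3 and ends on N5, and it keeps both of its oxygens. The methyl group stays on N3, the nitrogen-nitrogen single bond is drawn on both sides of the reaction, and the oxygen on C8 stays in place as a carbonyl oxygen. At the saddle point the reacting atoms form a ring of four atoms. The product `C[N:3]1[C:8](=O)[N:5]1[C:6](=O)O` holds a new three-membered ring of N3, N5 and C8, in which C8 is a carbonyl carbon, N3 bears the methyl group and N5 bears the carboxylic acid group.

Barriers from the minimum at the reactant end of the path, in electronic energy, in the gas phase, on geometries optimised at B3LYP-D3(BJ)/def2-SVP. This step's barrier reads 63.8 kcal/mol at M06-2X/def2-TZVP and 63.3 kcal/mol at ωB97M-V/def2-TZVP, a move by -0.5 kcal/mol. In its class, 101 steps computed alike, the same change comes to -0.8 kcal/mol in the median and to between -1.9 kcal/mol and +0.4 kcal/mol in eight of ten: this step lies inside that span. Add the class's median to a barrier at M06-2X/def2-TZVP: in eight of ten or more of these steps the sum lay within 1.2 kcal/mol of the barrier at ωB97M-V/def2-TZVP; on a next step of the class allow for as much. For this step the sum is 63.0 kcal/mol and the barrier at ωB97M-V/def2-TZVP 63.3 kcal/mol: 0.3 kcal/mol apart, within the allowance; taken as it is, the barrier at M06-2X/def2-TZVP misses that at ωB97M-V/def2-TZVP by 0.5 kcal/mol; this step is one of the 101 steps counted.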